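Question: for the ring-forming addition `C[C:9]#[N+:6][CH2-:5].CC(=O)[C:3]#[CH:2]>>CC(=O)[C:3]1=[CH:2][CH2:5][N:6]=[C:9]1C`, follow the changing bonds along the computed path and say where the transition state lies, how high it is, and in what order the two new bonds change.

Answer. Start with what the drawn structures show. The partner `C[C:9]#[N+:6][CH2-:5]` is a chain of three reacting atoms. C5 is a methylene end with a formal negative charge, N6 in the middle carries the formal positive charge, and C9 is triply bonded to N6 and bears a methyl group. The other partner, `CC(=O)[C:3]#[CH:2]`, is an alkyne. C2 is its terminal carbon and bears only a hydrogen. C3 is the inner alkyne carbon, and the acetyl group is attached to it. In the product `CC(=O)[C:3]1=[CH:2][CH2:5][N:6]=[C:9]1C` these five atoms make up a five-membered ring.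

Comparing the two sides of the equation gives the bonds that have to change. C9-C3 forms, which joins the methyl-bearing carbon to the acetyl-bearing carbon. C5-C2 forms, which joins the methylene end to the terminal alkyne carbon. Within the alkyne, C3-C2 is drawn triple in the reactant and double in the ring, and so is C9-N6 within the other partner. The ends being joined are unlike on both partners, and that leaves three things open. Where on the path does the energy reach its top? How high is that top? Do the two new bonds change side by side, or one after the other?

Two conventions are needed for the answers. For all that concerns how far a bond has come, bond orders are Wiberg bond orders in the IAO basis. For the energies, energies are given in electronic energy at B3LYP-D3(BJ)/def2-SVP in the gas phase, unless something else is named, and a barrier is counted from the complex of the two partners.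

Now walk the path from the reactant end, watching the two carbon-carbon gaps across which the partners face each other. The place to stop is the top of the energy profile, where the two distances and their bond orders can be set side by side: 22% into the stretch of the path in which the bonds change, the electronic energy at B3LYP-D3(BJ)/def2-SVP in the gas phase stands at 4.1 kcal/mol above the complex of the two partners; C9-C3 is 2.60 Å long (bond order 0.11), C5-C2 is 2.42 Å long (0.23). As for the saddle point, the transition state comes at 22% of the stretch of the path in which the bonds change. The climb to it is a 4.1 kcal/mol barrier in electronic energy above the complex of the two partners at B3LYP-D3(BJ)/def2-SVP in the gas phase. A single-point energy on the same geometries yields a 5.5 kcal/mol barrier in electronic energy above the complex of the two partners at ωB97M-V/def2-TZVP//B3LYP-D3(BJ)/def2-SVP in the gas phase.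

Beyond the top, the thing to look at is the closed ring. Both contacts are drawn there as ordinary single bonds between carbon atoms, and the question is what lengths and bond orders they have at the end of the stretch, and where the energy stands. At the product end of the path, 100% into the stretch of the path in which the bonds change, the electronic energy at B3LYP-D3(BJ)/def2-SVP in the gas phase stands at 71.7 kcal/mol below the complex of the two partners; C9-C3 is 1.60 Å long (bond order 0.97), C5-C2 is 1.52 Å long (1.01).

What remains is the sequence of the two new bonds over the whole path. For each of them the calculation locates the place where its change has come to the midpoint. C5-C2 is half changed at 41% of the stretch of the path in which the bonds change, whereas C9-C3 is half changed at 67% of that stretch. As for the sequence itself, along the path C5-C2 changes before C9-C3.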